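`[BH3-:4][NH3+:5].CC(=O)N(C)C[C:9](C)=[O:3]`

In the structures as drawn, the carbonyl carbon C9 of `CC(=O)N(C)C[C:9](C)=[O:3]` carries a methyl group and a methylene group, and its oxygen O3 carries no further atom. The methylene group links C9 to an amide nitrogen, and that nitrogen bears a methyl group and an acetyl group. The acetyl group holds a second carbonyl group of the molecule, one with no label among the reacting atoms. The other partner, `[BH3-:4][NH3+:5]`, is a boron atom and a nitrogen atom joined by one bond, drawn with a formal negative charge on B4 and a formal positive charge on N5. B4 bears three hydrogens, H4 among them, and N5 bears three hydrogens, H5 among them. No carbon group stands on either atom.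

The step as drawn is `[BH3-:4][NH3+:5].CC(=O)N(C)C[C:9](C)=[O:3]>>[BH2:4][NH2:5].CC(=O)N(C)C[C@H:9](C)[OH:3]`. The step drawn here, read from left to right, is a transfer of two hydrogens from an amine borane to a carbonyl group.

On the left of the arrow, H4 stands on B4 and H5 on N5. On the right, the former H4 stands on C9 and the former H5 on O3. Two bonds form, H4-C9 and H5-O3, and two break, B4-H4 and H5-N5. C9-O3 drops to a single bond. Each of the four atoms B4, N5, O3 and C9 takes part in exactly one forming or breaking bond: B4 and C9 through H4, N5 and O3 through H5. The two hydrogens thus start on neighbouring atoms and end on neighbouring atoms. The carbon that receives H4 is flanked by the methyl group and the methylene group, whereas the oxygen that receives H5 bears no substituent.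

In the product `CC(=O)N(C)C[C@H:9](C)[OH:3]`, C9 carries the former H4, the hydroxyl oxygen O3, the methyl group and the methylene group, four different groups, and the drawing gives this carbon a defined configuration. The methylene group, the amide nitrogen and the acetyl group stand in this product as they stood in the reactant. In the other product, `[BH2:4][NH2:5]`, B4 and N5 remain bonded to one another, each with two hydrogens, and the structure is drawn without formal charges.

How far a bond has come means the share that it has made of its change in Wiberg bond order between the path's two ends; energies are electronic, at B3LYP-D3(BJ)/def2-SVP, in the gas phase, counted from the complex of the two partners. 15.0 kcal/mol is the barrier, -13.9 kcal/mol the reaction energy. The saddle point has H5-O3 at 1.33 Å (bond order 0.33), H4-C9 at 1.33 Å (bond order 0.48), H5-N5 at 1.18 Å (bond order 0.56) and B4-H4 at 1.40 Å (bond order 0.45). On the mean the four forming and breaking bonds have come 45% of their way at the saddle point; the 97 steps of its class computed alike show a median of 38%, eight of ten between 35% and 41%: this step lies over the upper end of that span. Up to a reaction energy of -15.3 kcal/mol, their median, these steps make up the more downhill half, with saddle points at a median of 38%; the other half at 39%: within a point of each other: in this class the two halves do not part; this step is of the less downhill half. Three classes, computed alike and ordered by their median reaction energies, each with that median and, behind it, the median of how far the bonds have come at its saddle points: a 1,3-dipolar cycloaddition of a sulfine (a thiocarbonyl oxide) to an alkyne, 405 steps: -57.5 kcal/mol, 30%; this step's class, 97 steps: -15.3 kcal/mol, 38%; an azide-tetrazole ring closure, 382 steps: +0.9 kcal/mol, 36%. Within 3 points of the median of this step's class: there lie eight of ten or more of its steps, and so much a next step of the class has to allow for. At the more reliable ωB97M-V/def2-TZVP the median reaction energy for the 1,3-dipolar cycloaddition of a sulfine to an alkyne would be about -50 kcal/mol in place of -57.5 kcal/mol. At ωB97M-V/def2-TZVP the median reaction energy for the azide-tetrazole ring closure would be about -5 kcal/mol in place of +0.9 kcal/mol, so over half of the steps counted for it are downhill, not uphill.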